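`[RhH2+:7]<-1<-2(<-[OH:1]C)(<-[P:3](c3ccccc3)(c3ccccc3)CC[P:6]2(c2ccccc2)c2ccccc2)<-[CH:2](c2n(c3ncnc(c3[n:8]2)N)[C@H]2O[C@H](CC2)CO)=[CH2:4]1`

The organic partner is a dideoxyadenosine carrying a vinyl group on the carbon between N8 and the ring nitrogen that holds the sugar, and the vinyl carbons C2 and C4 sit side-on on Rh7: `[RhH2+:7]<-1<-2(<-[OH:1]C)(<-[P:3](c3ccccc3)(c3ccccc3)CC[P:6]2(c2ccccc2)c2ccccc2)<-[CH:2](c2n(c3ncnc(c3[n:8]2)N)[C@H]2O[C@H](CC2)CO)=[CH2:4]1>>[RhH+:7]<-1([C@H:2](c2[n:8]c3c(n2[C@H]2O[C@H](CC2)CO)ncnc3N)[CH3:4])(<-[P:6](c2ccccc2)(CC[P:3]1(c1ccccc1)c1ccccc1)c1ccccc1)<-[OH:1]C`. You asked what this step does to that vinyl group, and the drawing carries the answer. The step is a hydride shift from a cationic rhodium dihydride to the end carbon of a bound alkene. Now count what sits on the metal. At the start Rh7 bears bis(diphenylphosphino)ethane and methanol. The chelate spans P3 and P6, the methanol oxygen keeps its hydrogen H1, and beside H7 the metal holds a second hydrogen, which stays on Rh7 in the end drawing. The neural network potential OrbMol v2 yielded both geometries and energies. Which atoms move? C4-H7 forms, and Rh7-H7 and Rh7-C4 pass into an agostic contact. C2 then stays on Rh7 as a carbon bearing the purine and the new methyl group. The sugar ring stays on its nitrogen with its hydroxymethyl arm and takes no part in the bond changes.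

The drawing leaves several things open. Must the alkene turn before H7 can reach C4? At the start the alkene is already lined up with the bond from Rh7 to H7. Does the methanol let go of the nucleoside? H1···N8 stays at 1.7 Å throughout. How many ligand arrangements enter the picture? One arrangement of the ligands was computed. What balances the charge? The whole is a cation with one charge, treated without a counterion. Where does H7 finish? The drawing omits it, but at the end H7 and C4 are still held by Rh7, an agostic contact.

Now take the shape at the three points, starting with the hydrogen in flight. Rh7-H7 is 1.58 Å before the step, 1.62 Å in the transition structure and 1.88 Å after the step. Rh7-C4 is 2.25 Å before the step, 2.23 Å in the transition state and 2.34 Å after the step. The vinyl carbons follow: C2-C4 moves from 1.38 Å through 1.42 Å in the transition structure to 1.50 Å. At the transition state Rh7-C2 is 2.17 Å, after the step 2.08 Å. The chelate answers too: at the saddle point Rh7-P3 comes to 2.30 Å; it is 2.26 Å before the step and 2.35 Å after the step, and at the transition state Rh7-P6 stands at 2.33 Å; it is 2.38 Å before the step and 2.23 Å after the step. After the step C4-H7 comes to 1.18 Å. No length is given for C4-H7 in the transition state, where the method is less sure.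

Then come the energies. OrbMol v2 aims to copy ωB97M-V/def2-TZVPD; a small network trained at that level on similar steps corrected its electronic energies. Zero-point energy is not part of the electronic energies, while a hydrogen moves in this step. The zero is the starting minimum, with gas-phase electronic energy. The step takes a climb of 3.3 kcal/mol to the saddle point. The barrier comes from a single starting conformer. The same profile gives a barrier that comes to 6.4 kcal/mol for the way back, and the second minimum sits 3.1 kcal/mol below the first. Just this step of the cycle was calculated.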